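Student: What happens in this step, and what does it cost? `C[C:10](C)([CH:5]=[CH2:1])[O:13][c:8]1[c:9]([C@@H]2CC(c3ccc(C)cc3)=NN2C(C)=O)[cH:2][c:3]([cH:4][cH:7]1)Cl>>c1(ccc(C)cc1)C1=NN(C(=O)C)[C@@H](C1)[C:9]1=[CH:2][C:3](=[CH:4][C@H:7]([C:8]1=[O:13])[CH2:1][CH:5]=[C:10](C)C)Cl`

Tutor: How far have C1-C7 and C10-O13 changed at the saddle point, and how high does that saddle point stand? Begin with the reactant. The six-membered ring holds C9, C8, C7, C4, C3 and C2, with chlorine on C3. C8 carries O13, and O13 carries C10. C10 bears two methyl groups and is joined to C5, which is doubly bonded to the terminal C1. Next to C8 sit two different ring carbons: C7 bears a hydrogen, and C9 bears the five-membered ring with two nitrogens, which has an acetyl group and a methylphenyl group on it.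

Now compare the product. One bond forms, C1-C7, and one breaks, C10-O13. C1-C5 turns into a single bond and C5-C10 turns into a double bond. O13-C8 rises to a double bond, so C8 is a carbonyl carbon. The ring is drawn with double bonds at C4-C3 and C2-C9, and C7 keeps its hydrogen.

The change drawn is a Claisen shift of an allyl aryl ether.

What does the saddle point look like? The computed structure shows C1-C7 of length 2.21 Å and C10-O13 at 2.20 Å in the transition structure. For comparison, the calculation returns C10-O13 of length 1.46 Å at the reactant end and C1-C7 at 1.57 Å at the product end of the path. A length alone gives no measure of bonding, so we also need bond orders. Here, Wiberg bond orders are those of GFN2-xTB. The saddle point has a C1-C7 bond order of 0.30 in the transition state and a C10-O13 bond order of 0.23.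

Has O13 gained double-bond character there? Its bond to the ring shows an O13-C8 bond order of 1.46. And the chain? The computed structure has a C5-C10 bond order of 1.40 beside a C1-C5 bond order of 1.50. In the ring, the computation finds a C8-C7 bond order of 1.20, a C7-C4 bond order of 1.29 and a C8-C9 bond order of 1.15. The ring also shows a C4-C3 bond order of 1.53 and a C2-C9 bond order of 1.57.

Now the energy: energies are gas-phase electronic energy, counted from the minimum on the reactant side, unless noted. Behind both energies and geometries stands OrbMol v2 (a neural network potential). For this step the calculation gives a 32.4 kcal/mol barrier. And where does the step finish? The computed result is a reaction energy of 7.7 kcal/mol between the two end minima. One initial conformer stands behind the barrier. The potential imitates ωB97M-V in def2-TZVPD. The energy of the saddle point was lowered by three tenths of a kcal/mol, a correction fitted to DFT on steps of this kind.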